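Notes to self, one step only. Start at the reactant end of the path, with every bond as drawn on the left: `CCO/[CH:2]=[CH:9]/[CH2:1][B:6](Cl)Cl>>CCO[C@@H:2]([CH:9]=[CH2:1])[B:6](Cl)Cl`. On the left, B6 carries two chlorine atoms and is bonded to the methylene carbon C1. C1 is joined to C9 by a single bond, C9 is joined to C2 by a double bond, and C2 carries the ethoxy oxygen. So the chain reads boron, C1, C9, C2, oxygen, with the ethyl group on that oxygen.

On the right, the same atoms are connected differently. B6, with its two chlorine atoms, is bonded to C2, and C2 keeps the ethoxy oxygen. C2 now has four different neighbours: boron, oxygen, C9 and a hydrogen. C1 is now a terminal methylene end. The hydrogen count on each carbon of the chain stays as it was: two on C1, one on C9, one on C2. The ethyl group and the chlorine atoms are spectators in the drawing.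

Two bonds at boron are in play: B6-C2 forms and B6-C1 breaks. In the drawing, C1-C9 rises to a double bond and C9-C2 drops to a single bond. So B6 moves between the two ends of a three-carbon chain.

The step drawn here, read from left to right, is a 1,3-borotropic shift of an allylboron compound.

Two conventions for everything below. Unless something else is named, an energy here is an electronic energy at B3LYP-D3(BJ)/def2-SVP in the gas phase and a barrier is counted from the minimum at the reactant end of the path. The bond orders are of Wiberg's kind, in the IAO basis.

The atoms to watch are B6 and its two neighbours in this story, C1 and C2. Take those three: once 1% of the stretch of the path in which the bonds change lies behind, the electronic energy at B3LYP-D3(BJ)/def2-SVP in the gas phase has come to 7.4 kcal/mol above the minimum at the reactant end of the path; B6-C2 measures 2.56 Å (bond order 0.12), B6-C1 measures 1.57 Å (0.97).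

Where does the transition state lie? The transition state lies at 65% of the stretch of the path in which the bonds change.

How high does it stand? The calculation gives a barrier of 27.5 kcal/mol above the minimum at the reactant end of the path, in electronic energy at B3LYP-D3(BJ)/def2-SVP in the gas phase. Beside it goes a barrier of 24.8 kcal/mol above the minimum at the reactant end of the path, in electronic energy at ωB97M-V/def2-TZVP//B3LYP-D3(BJ)/def2-SVP in the gas phase.

What do B6-C2 and B6-C1 look like at the transition state? Once 65% of the stretch of the path in which the bonds change lies behind, the electronic energy at B3LYP-D3(BJ)/def2-SVP in the gas phase has come to 27.5 kcal/mol above the minimum at the reactant end of the path; B6-C2 measures 1.72 Å (bond order 0.68), B6-C1 measures 1.95 Å (0.49).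

Is the transition state early or late? Early or late is judged here by the bond orders: on average the two forming and breaking bonds have come 61% of their way at the transition state (early under 40%, late over 60%), which makes it late; the place on the way, in per cent of the stretch, is a second measure. The path has a single stage.

Back to B6, with C2 and C1 in view again: once 98% of the stretch of the path in which the bonds change lies behind, the electronic energy at B3LYP-D3(BJ)/def2-SVP in the gas phase has come to 16.8 kcal/mol above the minimum at the reactant end of the path; B6-C2 measures 1.58 Å (bond order 0.92), B6-C1 measures 2.57 Å (0.12).

At 98% of that stretch the path is not yet at its end: the energy there lies 8.0 kcal/mol above the minimum at the product end of the path. The step as a whole carries a reaction energy that comes to 8.8 kcal/mol between the minima at the two ends of the path, in electronic energy at B3LYP-D3(BJ)/def2-SVP in the gas phase.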